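`CO[c:6]1[cH:3][cH:5]o[cH:4]1.C/[N:2]=[CH:9]/C1OCCO1`

At the saddle point the reacting atoms form a ring of six: C4, C6, C3, C5, N2 and C9. The shape there is endo. I need the structures that this ring comes from, so I write out the step as drawn: `CO[c:6]1[cH:3][cH:5]o[cH:4]1.C/[N:2]=[CH:9]/C1OCCO1>>CO[C:6]1=[CH:3][C@H:5]2O[C@@H:4]1[C@@H:9](C1OCCO1)[N:2]2C`.

The step drawn here, read from left to right, is a hetero-Diels-Alder reaction of a diene with a heterodienophile.

Now I read the left side. The five-membered ring holds one oxygen, and C4 and C5 are the two carbons bonded to it. C6 carries the methoxy group and is bonded to C4 and C3. In the other molecule, N2 carries a methyl group and is double-bonded to C9. C9 carries a five-membered ring with two oxygens.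

Now the right side. Two bonds form: C4-C9 and C5-N2. C9-N2 drops to a single bond. C6-C3 rises to a double bond. C4-C6 and C3-C5 each drop to a single bond. The ring oxygen still bridges C4 and C5. N2 keeps its methyl group.

That settles the drawing. Next I fix the ground for the energies. The saddle point and the minima on both sides were optimised at B3LYP-D3(BJ)/def2-SVP. Every further level is a single point on those geometries. I have three open questions. What does each further level do to the barrier? How high is the barrier at each level? What is the reaction energy at each level?

Energies are given in electronic energy at B3LYP-D3(BJ)/def2-SVP in the gas phase and a barrier is counted from the separated molecules, unless something else is named.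

I take the shifts one at a time. I start with the two levels that keep the basis set of the optimisation. In electronic energy in the gas phase, the change from B3LYP-D3(BJ)/def2-SVP to PBE0-D3(BJ)/def2-SVP//B3LYP-D3(BJ)/def2-SVP lowers the barrier, counted from the separated molecules, by 3.3 kcal/mol. On to the second of that pair. In electronic energy in the gas phase, the change from B3LYP-D3(BJ)/def2-SVP to ωB97X-D/def2-SVP//B3LYP-D3(BJ)/def2-SVP raises the barrier, counted from the separated molecules, by 1.5 kcal/mol.

Now I turn to one further functional, taken through three basis sets. In electronic energy in the gas phase, the change from B3LYP-D3(BJ)/def2-SVP to M06-2X/6-31G(d)//B3LYP-D3(BJ)/def2-SVP moves the barrier, counted from the separated molecules, by 0.5 kcal/mol: the two values count as about the same. I go on to the next basis set. In electronic energy in the gas phase, the change from B3LYP-D3(BJ)/def2-SVP to M06-2X/6-311+G(d,p)//B3LYP-D3(BJ)/def2-SVP raises the barrier, counted from the separated molecules, by 2.4 kcal/mol. Then the third basis set. In electronic energy in the gas phase, the change from B3LYP-D3(BJ)/def2-SVP to M06-2X/def2-TZVP//B3LYP-D3(BJ)/def2-SVP raises the barrier, counted from the separated molecules, by 5.4 kcal/mol.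

Now the barriers themselves, in the same order. I begin with a barrier that comes to 16.5 kcal/mol above the separated molecules, in electronic energy at B3LYP-D3(BJ)/def2-SVP in the gas phase. The calculation then gives a barrier that comes to 13.2 kcal/mol above the separated molecules, in electronic energy at PBE0-D3(BJ)/def2-SVP//B3LYP-D3(BJ)/def2-SVP in the gas phase. Next comes a barrier that comes to 18.0 kcal/mol above the separated molecules, in electronic energy at ωB97X-D/def2-SVP//B3LYP-D3(BJ)/def2-SVP in the gas phase. After that I write down a barrier that comes to 16.0 kcal/mol above the separated molecules, in electronic energy at M06-2X/6-31G(d)//B3LYP-D3(BJ)/def2-SVP in the gas phase. The next single point yields a barrier that comes to 18.9 kcal/mol above the separated molecules, in electronic energy at M06-2X/6-311+G(d,p)//B3LYP-D3(BJ)/def2-SVP in the gas phase. The series closes with a barrier that comes to 21.9 kcal/mol above the separated molecules, in electronic energy at M06-2X/def2-TZVP//B3LYP-D3(BJ)/def2-SVP in the gas phase.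

That leaves the two ends of the step, again in the same order. I begin with a reaction energy of -10.5 kcal/mol between the separate, relaxed molecules of the two sides, in electronic energy at B3LYP-D3(BJ)/def2-SVP in the gas phase. The calculation then gives a reaction energy of -19.1 kcal/mol between the separate, relaxed molecules of the two sides, in electronic energy at PBE0-D3(BJ)/def2-SVP//B3LYP-D3(BJ)/def2-SVP in the gas phase. Next comes a reaction energy of -16.5 kcal/mol between the separate, relaxed molecules of the two sides, in electronic energy at ωB97X-D/def2-SVP//B3LYP-D3(BJ)/def2-SVP in the gas phase. After that I write down a reaction energy of -15.7 kcal/mol between the separate, relaxed molecules of the two sides, in electronic energy at M06-2X/6-31G(d)//B3LYP-D3(BJ)/def2-SVP in the gas phase. The next single point yields a reaction energy of -12.5 kcal/mol between the separate, relaxed molecules of the two sides, in electronic energy at M06-2X/6-311+G(d,p)//B3LYP-D3(BJ)/def2-SVP in the gas phase. The series closes with a reaction energy of -9.2 kcal/mol between the separate, relaxed molecules of the two sides, in electronic energy at M06-2X/def2-TZVP//B3LYP-D3(BJ)/def2-SVP in the gas phase.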